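`C[C:2]#[CH:5].C1CCC([S:3][OH:6])C1>>C/[CH:2]=[CH:5]/[S@:3](C1CCCC1)=[O:6]`

`C[C:2]#[CH:5].Fc1c(F)c(F)c([S:3][OH:6])c(F)c1F>>C/[CH:2]=[CH:5]/[S@:3](c1c(F)c(F)c(F)c(F)c1F)=[O:6]`

As drawn, from left to right, either reaction is a syn addition of a sulfenic acid to an alkyne over five centres, giving the vinyl sulfoxide.

The one change between the two: the group on S3. In the cyclopentyl member it is a saturated five-membered carbon ring, tied to S3 through one ring carbon. In the pentafluorophenyl member it is a benzene ring tied to S3 through one ring carbon, with a fluorine on each of the other five. Nothing else differs in the drawings.

The alkyne partner is propyne for both: C2 carries the methyl group, C5 is the terminal carbon with its own hydrogen, and C2-C5 is the triple bond. The other partner is the sulfenic acid, with S3 bonded to O6 and O6 bonded to H6.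

Bond changes, the same for both members: two bonds form, C2-H6 and C5-S3, and one breaks, O6-H6. H6 ends up on C2, the methyl-bearing carbon, and S3 ends up on the terminal carbon C5. C2-C5 is drawn as a double bond in the product.

Note for later: the varied group sits directly on S3, an atom that gains a bond, and none of the group's own bonds changes.

Products: O6 stays on S3, drawn as a sulfur-oxygen double bond, with the propenyl chain and the varied group as the two carbon groups on sulfur. That makes a cyclopentyl vinyl sulfoxide and a pentafluorophenyl vinyl sulfoxide.

Electronic energy and the level B3LYP-D3(BJ)/def2-SVP apply to every barrier here; no structure is optimised anew in the solvent model: the geometries are the gas-phase ones; which barrier is the lower is said only for gaps over 1.0 kcal/mol; a barrier means, for both members, the height above the separated molecules.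

In the gas phase the calculation gives 11.1 kcal/mol for the cyclopentyl member and 14.4 kcal/mol for the pentafluorophenyl member; between the two lies a gap of 3.3 kcal/mol, the cyclopentyl member being the lower.

In a conductor-like polarizable continuum model of acetonitrile one finds a barrier of 14.4 kcal/mol for the cyclopentyl member and of 17.1 kcal/mol for the pentafluorophenyl member: the cyclopentyl member has the lower barrier, by 2.7 kcal/mol.

Set against the gas phase, the conductor-like model of acetonitrile moves the cyclopentyl member's barrier by +3.3 kcal/mol and the pentafluorophenyl member's by +2.7 kcal/mol; the gap between the two, counted as the pentafluorophenyl member's barrier less the cyclopentyl member's, changes from +3.3 kcal/mol to +2.7 kcal/mol, by 0.6 kcal/mol.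

For the 274 pairs counted in this class, which 197 reactions make up, the sizes of the moves have these medians: 3.0 kcal/mol for a barrier, 0.3 kcal/mol for a gap; for eight of ten gaps the move is 0.8 kcal/mol or less; where the gap is called in the gas phase, in 119 pairs, the order holds in the conductor-like model of acetonitrile in 99, turns in none and is too close to call in 20; this pair is one of those counted.

Where a further pair of the class comes in, carry the gap over from the gas phase to the conductor-like model of acetonitrile unchanged and allow 0.8 kcal/mol, which covers eight cases of ten; against a gap's 0.3 kcal/mol, a barrier's own median move is 3.0 kcal/mol: twice as much or more; none of these numbers says how accurate the continuum model is.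

For this pair the gap's move is 0.6 kcal/mol: within the 0.8 kcal/mol that covers eight cases of ten; the order of the two holds, with the cyclopentyl member the lower in the gas phase as in the conductor-like model of acetonitrile.

How often such an estimate holds was counted on some computed cases of the class; for further cases it may hold less often.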